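`C[C@H:6]1[CH:5]=[C:3](c2ncco2)[CH2:2][C:4]1=[O:1]`

The bonds at stake are C6-C4 and C2-C4, both to be broken, in the reaction `C[C@H:6]1[CH:5]=[C:3](c2ncco2)[CH2:2][C:4]1=[O:1]>>C/[CH:6]=[CH:5]\[C:3](c1ncco1)=[CH2:2].[C-:4]#[O+:1]`. As drawn, from left to right, this step is a cheletropic loss of carbon monoxide from a cyclic ketone to a diene. The reactant is a five-membered ring ketone: C4 carries the carbonyl oxygen O1, and the ring runs from C4 through C6, C5, C3 and C2 back to C4. Its ring double bond joins C5 and C3. C6, one neighbour of the carbonyl carbon, is a stereocentre bearing a methyl group and one hydrogen. C2, the other neighbour, is a methylene group. C3 carries an oxazole ring, attached through the carbon that lies between its nitrogen and its oxygen, and C5 bears one hydrogen. The product side holds two separate molecules, and no pair of atoms apart in the reactant is bonded in them. One is an open-chain diene with C2 as its methylene end and the methyl group on C6 drawn cis to C3 across the C6-C5 double bond. The other is carbon monoxide, made of C4 and O1, drawn with a triple bond, a formal negative charge on C4 and a formal positive charge on O1. C6-C5 and C3-C2 rise to double bonds, and C5-C3 drops to a single bond. The geometries come from B3LYP-D3(BJ)/def2-SVP and stay the same at both levels; all energies are electronic energies in the gas phase; a reaction energy is the difference between the separate, relaxed molecules of the two sides. This step's reaction energy reads 33.4 kcal/mol at B3LYP-D3(BJ)/def2-SVP and 28.3 kcal/mol at ωB97M-V/def2-TZVP, a shift of -5.1 kcal/mol. In this class, with 454 steps counted, the shift has its median at -4.6 kcal/mol; -6.5 kcal/mol to -3.4 kcal/mol holds eight of ten; this step, one of those counted, lies inside that span. For a further step in this class, the reaction energy at ωB97M-V/def2-TZVP is estimated as the one at B3LYP-D3(BJ)/def2-SVP less 4.6 kcal/mol, allowing 1.9 kcal/mol, that span's farthest reach from its median; what the margin covers is the shift's spread among the counted steps, not the error of either level. For this step the rule yields 33.4 kcal/mol less 4.6 kcal/mol, that is 28.8 kcal/mol; the value computed at ωB97M-V/def2-TZVP is 28.3 kcal/mol; 0.5 kcal/mol apart, inside the margin.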